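`COC(=O)C[CH2:2][C:7](=O)[CH:5]=[N+:4]=[N-:6]`

C2-C5 has to form, while C2-C7 and C5-N4 have to break. Those are the three bonds to follow in `COC(=O)C[CH2:2][C:7](=O)[CH:5]=[N+:4]=[N-:6]`. Reading the drawing: C7 is the ketone carbon, and it holds its oxygen, the C2 methylene of the chain, and C5. C5 carries one hydrogen and the diazo unit, N4 and N6. So the C2 methylene has to leave C7 and end up on C5, and the diazo unit has to leave altogether. The product side is `COC(=O)C[CH2:2][CH:5]=[C:7]=O` plus `[N:4]#[N:6]`. In the drawn product, C7-C5 rises to a double bond, with C7 keeping its oxygen, and N4-N6 ends as the triple bond of the departing molecule. Nothing in the list of changing bonds touches the ester group at the other end of the chain, so I can leave it out of these notes.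

Open questions for this one. How high is the barrier? Where on the path does the top lie? Do the loss of nitrogen from C5 and the shift of C2 go together, or one after the other?

Conventions, so I don't have to look them up again: the level is B3LYP-D3(BJ)/def2-SVP in the gas phase and the energies are given in electronic energy, unless something else is named; a barrier is counted from the minimum at the reactant end of the path. Also, bond orders are Wiberg bond orders in the IAO basis.

Now walk the path. The opening stop is about where C2, C5, C7 and N4 stand and what the energy is there. 2% into the stretch of the path in which the bonds change, the electronic energy at B3LYP-D3(BJ)/def2-SVP in the gas phase stands at 18.1 kcal/mol above the minimum at the reactant end of the path; C2-C5 is 2.55 Å long (bond order 0.01), C2-C7 is 1.55 Å long (0.95), C5-N4 is 1.52 Å long (1.12).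

Next, the top of the climb, the saddle point between the two ends of the path. The transition state comes at 40% of the stretch of the path in which the bonds change, and judged by how far the bond changes have come, the transition state is central. The climb to that saddle point comes out as a 43.5 kcal/mol barrier in electronic energy above the minimum at the reactant end of the path at B3LYP-D3(BJ)/def2-SVP in the gas phase. Right beside it stands a 33.4 kcal/mol barrier in electronic energy above the minimum at the reactant end of the path at ωB97M-V/def2-TZVP//B3LYP-D3(BJ)/def2-SVP in the gas phase.

Back to the question of sequence at the three bonds. Along the path C2-C5 lags behind C5-N4, and along the path C5-N4 changes before C2-C7. Worth writing down where each one passes its midpoint. For the bond to nitrogen, C5-N4 is half changed at 17% of the stretch of the path in which the bonds change. The two bonds at C2 get the same treatment: C2-C7 is half changed at 62% of that stretch, and C2-C5 is half changed at 65% of that stretch.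

What remains to look at on the product side of the saddle point is C2, with its old partner C7 and its new partner C5, and whatever is left of the contact between C5 and N4. 74% into the stretch of the path in which the bonds change, the electronic energy at B3LYP-D3(BJ)/def2-SVP in the gas phase stands at 28.3 kcal/mol above the minimum at the reactant end of the path; C2-C5 is 1.87 Å long (bond order 0.63), C2-C7 is 1.91 Å long (0.31), C5-N4 is 2.69 Å long (0.01).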